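On seeing `c1cc2c(cccc2)c(c1)C[N:9](C)C/C=C/c1ccccn1.c1cc([CH2:1][Br:6])ccc1F>>C[N@+:9](C/C=C/c1ccccn1)(Cc1cccc2ccccc12)[CH2:1]c1ccc(F)cc1.[Br-:6]`, the forecaster thought of two neutral molecules turning into a pair of opposite charges.

What do the drawn structures say? The step is a displacement of halide from an alkyl halide by a tertiary amine. The substrate has N9 bonded to a methyl group, a naphthylmethyl group and a chain that carries a double bond and a pyridine ring. The fluorobenzyl bromide has C1 as a methylene carbon between the fluorinated benzene ring and Br6. N9-C1 forms and C1-Br6 breaks. In the product N9 carries four carbon groups and a positive charge, and bromide stands apart as an anion.

How long should the two changing bonds be at the saddle point? The forecaster reasoned that the substituents on N9 would oppose close approach. It expected that opposition to keep the forming N9-C1 bond somewhat long. The forecaster judged that nothing around the pair would ease the separation of charge. It expected a late transition state for that reason, with C1-Br6 stretched clearly beyond its normal length.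

How high should the barrier be? The forecaster reasoned that the ring on C1 should help, since it would conjugate with C1 at the saddle. It reasoned that attraction between the developing charges should help as well. It argued that joining two molecules should add a cost in entropy on top of the electronic barrier.

Now the calculation. A neural network potential named OrbMol v2 supplied the energies and geometries. Gas-phase free energy (low modes after Grimme, 1 atm and 298 K) is meant, counted from the isolated molecules, unless said otherwise.

How high does the barrier lie, then? The reactants face a barrier that comes to 33.5 kcal/mol. The blind forecast of 26.0 kcal/mol for the barrier lay 7.5 kcal/mol too low. The barrier rests on a single initial conformer.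

How much of each bond is present at the saddle point? GFN2-xTB provided charges and Wiberg bond orders. The structure carries N9-C1 with a bond order of 0.35 at the transition state and C1-Br6 with a bond order of 0.43.

Which lengths belong to the bond that breaks? The fluorobenzyl bromide has C1-Br6 at 1.97 Å at the reactant end of the path. The saddle point has C1-Br6 of length 2.63 Å at the saddle point. The guess of 2.52 Å for C1-Br6 turned out 0.11 Å too short.

The new bond between N9 and C1 comes next. The product has N9-C1 measuring 1.53 Å at the product end of the path. The computed saddle point shows an N9-C1 length of 2.01 Å at the transition state. The forecast of 2.10 Å for N9-C1 came out 0.09 Å too long. The potential was trained to match ωB97M-V in def2-TZVPD.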